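How high is the barrier for the step `COC(OC)/[N:5]=[C:9](\C)[N:2](C)[C:8](C)=O>>COC(OC)[N:5](/[C:9](C)=[N:2]/C)[C:8](C)=O`, and what does its transition state look like?

The forecaster pictured a cyclic transition state with C8 bound to both nitrogens at once. To follow that thought, let us read the drawing. In the reactant, N5 carries the dimethoxymethyl group and a double bond to C9. C9 also bears a methyl group and N2. N2 bears a methyl group and the acetyl group, whose carbonyl carbon is C8. In the product the acetyl group stands on N5, and the double bond runs from C9 to N2. So C8-N5 forms and C8-N2 breaks, while C9-N5 drops to a single bond and N2-C9 rises to a double bond.

Now back to the forecaster's reasoning. The forecaster reasoned that C8 would have to become roughly tetrahedral, with two partial bonds to the nitrogens. It expected the amidine framework to hold the two nitrogens close. The forecaster concluded that these demands should fix the height of the barrier, and it committed to a figure. The forecaster argued that the two oxygen atoms of the dimethoxymethyl group would reduce the nucleophilicity of N5. It expected N5 to be the weaker partner at C8. The breaking C8-N2 bond should therefore be somewhat shorter than the forming C8-N5 bond, and both should stand clear of a normal amide length. The forecaster concluded that the transition state should sit near the middle of the path.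

As drawn, from left to right, this step is a 1,3-shift of an acyl group between the two nitrogens of an amidine.

With the reasoning laid out, we can turn to the energy. For every energy below, note that unless something else is named, an energy here is a free energy (low modes after Grimme, 1 atm) at ωB97M-V/def2-TZVP on geometries from B3LYP-D3(BJ)/def2-SVP in the gas phase, and a barrier is counted from the minimum at the reactant end of the path. The calculation gives a barrier of 27.6 kcal/mol in free energy (low modes after Grimme, 1 atm) above the minimum at the reactant end of the path at ωB97M-V/def2-TZVP//B3LYP-D3(BJ)/def2-SVP in the gas phase. The blind forecast of 27.0 kcal/mol for the barrier in free energy (low modes after Grimme, 1 atm) above the minimum at the reactant end of the path at ωB97M-V/def2-TZVP//B3LYP-D3(BJ)/def2-SVP in the gas phase came out 0.6 kcal/mol too low, which counts as a hit. For the step as a whole, the calculation adds a 7.0 kcal/mol reaction energy in free energy (low modes after Grimme, 1 atm) between the minima at the two ends of the path at ωB97M-V/def2-TZVP//B3LYP-D3(BJ)/def2-SVP in the gas phase.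

Once you have the height, look at the geometry at the top of the climb. The optimised saddle point has a single imaginary frequency of 270i cm-1. Of the stretching of the two forming and breaking bonds in the imaginary mode, C8-N5 makes up 39%. Of the stretching of the two forming and breaking bonds in the imaginary mode, C8-N2 makes up 61%.

Take the breaking bond next, and begin where it starts, with C8-N2 measuring 1.42 Å at the reactant end of the path. Then comes C8-N2 measuring 1.76 Å at the transition state, and on this length the forecast of 1.90 Å for C8-N2 came out 0.14 Å too long, which counts as a hit. For the bond that forms, the destination is C8-N5 measuring 1.43 Å at the product end of the path. Its value at the saddle point is C8-N5 measuring 1.70 Å at the transition state. The forecast of 1.97 Å for C8-N5 came out 0.27 Å too long. C8-N2 at the transition state, 1.76 Å, is longer than C8-N5, 1.70 Å. The forecast that N5 would be the weaker partner, with C8-N2 the shorter bond, does not hold.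

Lengths alone leave the electrons out, so we need two more kinds of quantity. By bond order is meant the Wiberg bond order in the IAO basis, by charge the IAO charge, at B3LYP-D3(BJ)/def2-SVP. At C8 the computed structure shows a C8-N5 bond order of 0.61 at the transition state and a C8-N2 bond order of 0.55. Around C9 it shows an N2-C9 bond order of 1.46 and a C9-N5 bond order of 1.37.

Now read the charges in pairs, one atom at a time. The acyl carbon goes with a charge of 0.43 e on C8 at the reactant end of the path and a charge of 0.46 e on C8 at the transition state. The nitrogen that receives the acyl group has a charge of -0.36 e on N5 at the reactant end of the path and a charge of -0.27 e on N5 at the transition state. The nitrogen that gives it up has a charge of -0.17 e on N2 at the reactant end of the path and a charge of -0.24 e on N2 at the transition state.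

That leaves your second question, the look of the transition state, so ask how far the bonds have come. C8-N5 stands at 58% of its change in bond order, and C8-N2 stands at 50% of its change in bond order. On average the two forming and breaking bonds stand at 54% of their change in bond order, with a synchronicity of 0.93 at the transition state. The blind forecast that the transition state would be central holds: this is a central transition state.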